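Read the groups at the reacting atoms straight off the drawing: `CCO[C@@H:7](C)[C:4](=O)[CH:3]=[N+:5]=[N-:9]>>CCO[C@@H:7](C)[CH:3]=[C:4]=O.[N:5]#[N:9]`. As drawn, from left to right, this step is a Wolff rearrangement.

What do you have on the left? One molecule, `CCO[C@@H:7](C)[C:4](=O)[CH:3]=[N+:5]=[N-:9]`, a diazo ketone. Its carbonyl carbon, C4, is bonded to two further carbons. One of them is C3, which carries one hydrogen and the diazo unit: N5 is bonded to C3, and N9 is the end of the chain. As drawn, N5 has a formal positive charge and N9 a formal negative one. The other is C7, a stereocentre that bears an ethoxy group, a methyl group and a hydrogen.

And on the right? Two molecules. One is the ketene `CCO[C@@H:7](C)[CH:3]=[C:4]=O`, in which C3 is doubly bonded to C4, and C4 doubly bonded to its oxygen. The other is dinitrogen, `[N:5]#[N:9]`, made up of N5 and N9, with no formal charge on either atom.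

Which bond is new? C7-C3 forms, joining C7 directly to C3. Which bonds are gone? You lose two: C7-C4 breaks, and C3-N5 breaks. Now look at the bonds that remain. C4-C3, drawn single on the left, rises to a double bond. N5-N9, drawn double on the left, is a triple bond on the right.

Both reaction energies are differences between the separate, relaxed molecules of the two sides, product side less reactant side; the level is B3LYP-D3(BJ)/def2-SVP in the gas phase, for geometries and harmonic frequencies too; in this class one molecule becomes two. The correction of this step is -2.9 kcal/mol: its reaction energy is -21.8 kcal/mol in electronic energy and -24.7 kcal/mol with zero-point energy. Every vibration keeps some energy even at absolute zero, its zero-point energy; two molecules made from one have fewer vibrations together than the one had. Class aside, over 8,144 computed steps in which one molecule becomes two, none larger than 24 non-hydrogen atoms, the middle one of the corrections is -3.8 kcal/mol; four in five stay between -5.0 kcal/mol and -2.4 kcal/mol; so a step of no known class is estimated by its electronic reaction energy less 3.8 kcal/mol, with 1.4 kcal/mol as the margin. The 110 steps counted for this class have their median correction at -2.9 kcal/mol, and four in five of the corrections lie between -3.0 kcal/mol and -2.7 kcal/mol; the step told here stands inside that range. On a further step of the class the estimate of the reaction energy with zero-point energy is its electronic reaction energy less 2.9 kcal/mol, give or take 0.2 kcal/mol (how far that range reaches from its median); what the margin covers is the correction's spread, not the error of a reaction energy. Worked on this step, the rule by the count of molecules gives -25.6 kcal/mol; computed: -24.7 kcal/mol; 0.9 kcal/mol apart, inside the count's margin of 1.4 kcal/mol. With the class's median, -21.8 kcal/mol less 2.9 kcal/mol, the estimate for this step, -24.7 kcal/mol, meets the computed value to the tenth; the nearer estimate is the class's. This step's electronic reaction energy is better taken from ωB97M-V/def2-TZVP, which on the same geometries gives -33.6 kcal/mol.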